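`[CH:6]#[N+:2][S-:1].C[C:8](C)=[CH:9]c1ccc(Br)cc1`

Which bonds have to be made and which have to be broken among C6-C9, S1-C8, C6-N2 and C9-C8 in this reaction: `[CH:6]#[N+:2][S-:1].C[C:8](C)=[CH:9]c1ccc(Br)cc1>>C[C:8]1(C)[S:1][N:2]=[CH:6][C@H:9]1c1ccc(Br)cc1`? As drawn, from left to right, this step is a 1,3-dipolar cycloaddition of a nitrile sulfide to an alkene. What do you have on the left? One molecule, `[CH:6]#[N+:2][S-:1]`, is a chain of three heavy atoms: C6 carries one hydrogen and a triple bond to N2, and N2 is joined to S1. You see a formal positive charge on N2 and a formal negative charge on S1. The other molecule, `C[C:8](C)=[CH:9]c1ccc(Br)cc1`, is an alkene with a double bond between C9 and C8. What sits at those two carbons? C8 carries two methyl groups, and C9 carries one hydrogen and a para-bromophenyl ring. On the right you have a single molecule, `C[C:8]1(C)[S:1][N:2]=[CH:6][C@H:9]1c1ccc(Br)cc1`, with a five-membered ring of one sulfur, one nitrogen and three carbons. Which bonds are new? C6-C9 and S1-C8 both form. And what is lost? C6-N2, a triple bond on the left, is a double bond on the right, and C9-C8 drops to a single bond. You break no bond outright: each of these two multiple bonds gives up one bond. The formal charges on N2 and S1 are gone in the product, and C9 is drawn as a stereocentre with one defined configuration. The class is one in which two molecules become one; a single level serves throughout, B3LYP-D3(BJ)/def2-SVP in the gas phase, for geometries and harmonic frequencies too; the two reaction energies told here are taken between the separate, relaxed molecules of the two sides, as the product side's energy less the reactant side's; free energies are for ideal gases at 298.15 K, each species at 1 atm. This step has an electronic reaction energy of -44.1 kcal/mol; in free energy it stands at -27.0 kcal/mol: a correction of +17.1 kcal/mol. The entropy term alone comes to +14.1 kcal/mol: the product is one molecule where two moved and turned freely, and that motion is now vibration; the rest of the correction, +3.0 kcal/mol, is zero-point energy and thermal enthalpy. For the 22,021 computed steps of whatever class in which two molecules become one, the largest with 28 non-hydrogen atoms, +18.1 kcal/mol is the median correction, and from +16.1 kcal/mol to +19.7 kcal/mol lie four in five; for a similar step of a class not counted here: add 18.1 kcal/mol to its electronic reaction energy; margin 2.0 kcal/mol. The margin is too narrow for some kinds of joining, though, whose correction is only about 15 kcal/mol. In this one class 792 steps are counted: median correction +17.5 kcal/mol, four fifths of them between +16.2 kcal/mol and +18.8 kcal/mol; this step lies inside that range. To estimate the reaction energy in free energy of a further step of this class, add 17.5 kcal/mol to its electronic reaction energy and allow 1.3 kcal/mol (how far that range reaches from its median); neither margin says how accurate a reaction energy is at this level: each measures the spread of the correction. Here the rule by the count of molecules yields -26.0 kcal/mol and the calculation -27.0 kcal/mol: a gap of 1.0 kcal/mol, inside that rule's margin of 2.0 kcal/mol. The class's rule, worked likewise: -44.1 kcal/mol plus 17.5 kcal/mol gives -26.6 kcal/mol, 0.4 kcal/mol from the computed -27.0 kcal/mol, inside the class's margin of 1.3 kcal/mol; the nearer estimate is the class's. On the same geometries the more reliable ωB97M-V/def2-TZVP gives this step an electronic reaction energy of -51.6 kcal/mol.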